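`C[C:5](C)=[NH:8].N[CH:7](N)O`

The ring of reacting atoms at the saddle point has four members, C5, N8, H7 and C7, in this reaction: `C[C:5](C)=[NH:8].N[CH:7](N)O>>C[C:5](C)([NH2:8])[C:7](N)(N)O`

The class of this step gathers steps that start from two molecules, drawn from a public data set and recomputed at one level, in each of which, as here, a carbon-carbon bond forms, a hydrogen-nitrogen bond forms, a carbon-hydrogen bond breaks and a carbon-nitrogen double bond becomes a single bond. Membership goes by the changing bonds and by which of them share an atom, not by what else the molecules bear; the largest member has 10 non-hydrogen atoms.

One of the two molecules is an imine. Its carbon C5 carries two methyl groups and a double bond to N8, and N8 carries one hydrogen of its own. The other molecule is built on a single carbon, C7, which carries two amino groups, a hydroxyl group and the hydrogen H7. Two nitrogens and one oxygen therefore sit on that one carbon, and H7 is the sole hydrogen on it. The carbon C7 bonds to C5, the carbon of the double bond, and the hydrogen that C7 gives up goes to N8, the nitrogen of that same double bond. C7-C5 forms and H7-N8 forms, while C7-H7 breaks and C5-N8 drops to a single bond. The product is one molecule of eight non-hydrogen atoms. In it C5 has four single bonds, to two methyl groups, N8 and C7. N8 is now an amino nitrogen bearing two hydrogens, the former H7 among them. C7 bears C5 where H7 stood.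

In this class two molecules meet at the saddle point; its barriers here are measured from the separated molecules, at B3LYP-D3(BJ)/def2-SVP, gas phase, on that level's own geometries and harmonic frequencies. At absolute zero the vibrations still hold energy, the zero-point energy; its change up to the saddle point corrects the electronic barrier. A correction of -2.6 kcal/mol leads from this step's barrier of 75.3 kcal/mol in electronic energy to 72.7 kcal/mol with zero-point energy. -1.8 kcal/mol is the median correction over 75 of the class's steps, and -2.5 kcal/mol to -0.5 kcal/mol holds four in five of them; the step told here lies under that range. Taking 1.8 kcal/mol off the electronic barrier of each of these steps gave the one with zero-point energy to within 1.3 kcal/mol in at least four cases in five: the margin to keep. Applied here the rule yields 73.5 kcal/mol, the calculation 72.7 kcal/mol; that leaves 0.8 kcal/mol, which is inside the margin; the margin is the greater distance from the median to an end of the range, so a step past the end nearer the median may still fall inside it.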